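Notes to self on `COC[CH2:9][OH:6].C[C:3](C)=[N:4]CC#N>>COC[CH:9]=[O:6].C[CH:3](C)[NH:4]CC#N`. On first seeing the structures the forecaster thought that two hydrogens should move at once. The step drawn here, read from left to right, is an uncatalysed transfer of two hydrogens from an alcohol to an imine. Partner A is `COC[CH2:9][OH:6]`, which bears H9, O6, H6 and C9, and partner B is `C[C:3](C)=[N:4]CC#N`, which bears C3 and N4.

Reading the drawing: C9 carries H9 and O6, O6 carries H6, and C9 is joined to the carbon that bears the methoxy group. C3 carries two methyl groups and is double-bonded to N4, and N4 carries the cyanomethyl group. H9-C9 and O6-H6 break, H9-C3 and H6-N4 form. C9-O6 rises to a double bond and C3-N4 drops to a single bond.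

Back to the forecast. The forecaster thought the carbonyl at C9 and the amine at C3 and N4 would appear in the same motion. It reasoned that one transition state would have to carry the whole rearrangement, with no metal or acid to polarize the imine. The methoxymethyl group next to C9 was thought to give the hydride-like departure of H9 no help. The two methyl groups should make C3 less electrophilic. The cyanomethyl group should pull electron density from N4 and make it a poorer proton acceptor. The forecaster concluded that the substituents would do little to lower the cost. For the geometry, the forecaster reasoned that the proton transfer should run ahead of the hydride-like transfer, since nitrogen would attract H6 more readily than the imine carbon would attract H9. The forecaster expected stretched H9-C9 and O6-H6 bonds at the saddle point, and it pictured a central transition state.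

Now the calculation. The level is ωB97M-V/def2-TZVP//B3LYP-D3(BJ)/def2-SVP in the gas phase, the energies are given in free energy (low modes after Grimme, 1 atm) and a barrier is counted from the complex of the two partners, unless something else is named. Over the whole step the calculation has a reaction energy of -2.3 kcal/mol at ωB97M-V/def2-TZVP//B3LYP-D3(BJ)/def2-SVP in the gas phase, in free energy (low modes after Grimme, 1 atm), between the minima at the two ends of the path. How high is the climb? The barrier in free energy (low modes after Grimme, 1 atm) above the complex of the two partners in the gas phase, always with the saddle point and the minima on both sides as optimised at B3LYP-D3(BJ)/def2-SVP, comes to 26.5 kcal/mol at B3LYP-D3(BJ)/def2-SVP, 32.4 kcal/mol at M06-2X/6-31G(d), 33.3 kcal/mol at M06-2X/def2-TZVP, 29.8 kcal/mol at ωB97X-D/def2-SVP and 33.5 kcal/mol at ωB97M-V/def2-TZVP. The blind forecast of 38.0 kcal/mol for the barrier in free energy (low modes after Grimme, 1 atm) above the complex of the two partners at ωB97M-V/def2-TZVP//B3LYP-D3(BJ)/def2-SVP in the gas phase turned out 4.5 kcal/mol too high. A check on the medium: at B3LYP-D3(BJ)/def2-SVP, in electronic energy, a conductor-like polarizable continuum model of toluene in place of the gas phase moves the barrier, counted from the separated molecules, by 0.5 kcal/mol: the two values count as about the same. The second check: at B3LYP-D3(BJ)/def2-SVP, in electronic energy, a conductor-like polarizable continuum model of acetonitrile in place of the gas phase moves the barrier, counted from the separated molecules, by 0.8 kcal/mol: the two values count as about the same.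

On to the geometry. On the carbon side of partner A, the path goes from H9-C9 at 1.11 Å at the reactant end of the path to H9-C9 at 1.26 Å at the transition state. The forecast of 1.35 Å for H9-C9 turned out 0.09 Å too long, which counts as a hit. The oxygen side of partner A runs from O6-H6 at 0.98 Å at the reactant end of the path to O6-H6 at 1.37 Å at the transition state. The forecast of 1.20 Å for O6-H6 turned out 0.17 Å too short. On partner B the optimised saddle structure has H9-C3 at 1.53 Å and H6-N4 at 1.14 Å. The amine that comes out has H9-C3 at 1.11 Å at the product end of the path and H6-N4 at 1.02 Å.

One convention for what comes next: charges are IAO charges and bond orders are Wiberg bond orders in the IAO basis, at B3LYP-D3(BJ)/def2-SVP. The bond order of H9-C9 at the transition state, 0.60, is larger than that of O6-H6, 0.29. The bond order of H6-N4 at the transition state, 0.61, is larger than that of H9-C3, 0.31. The heavy-atom bonds in the same structure show C9-O6 with a bond order of 1.28 at the transition state and C3-N4 with a bond order of 1.35. Between the partners, partner A has taken up 0.03 e of charge at the transition state, and partner B has given up 0.03 e of charge at the transition state.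

How far has each bond come? H9-C9 has covered 36% of the way to its product bond order at the transition state, and H9-C3 has covered 34% of the way to its product bond order. O6-H6 has covered 65% of the way to its product bond order, and H6-N4 has covered 64% of the way to its product bond order. Along the path the bonds change in one stage, and the four forming and breaking bonds have made 50% of their change in bond order on average at the transition state. The blind forecast that the transition state would be central holds: the saddle point is central.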